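`O=C1CC[N+:2](=[CH2:5])[N-:3]1.COC(OC)[CH:1]=[CH2:7]>>COC(OC)[C@H:1]1[CH2:5][N:2]2CCC(=O)[N:3]2[CH2:7]1`

`O=C1CC[N+:2](=[CH2:5])[N-:3]1.CN(C)C(=O)[CH:1]=[CH2:7]>>CN(C)C(=O)[C@@H:1]1[CH2:5][N:2]2CCC(=O)[N:3]2[CH2:7]1`

One class holds both reactions shown: taken from left to right as drawn, either one is a 1,3-dipolar cycloaddition of an azomethine imine to an alkene.

The one change between the two reactions is the group on C1: the dimethoxymethyl member has a carbon bearing two methoxy groups there, the dimethylcarbamoyl member a carbonyl carbon bearing a dimethylamino group. On the left-hand side of each member stand two molecules. One is common to both members: a five-membered ring of N2, N3, a carbonyl carbon and two methylene carbons. In it, N2 carries a positive formal charge and a double bond to the exocyclic methylene carbon C5, and N3 carries a negative formal charge and is bonded to the carbonyl carbon. The other is an alkene with C1 at one end and the methylene carbon C7 at the other. On the right-hand side of each member stands one neutral bicyclic molecule, in which a new five-membered ring of C1, C5, N2, N3 and C7 shares both nitrogens with the original ring. C5-C1 forms and N3-C7 forms. C5-N2 drops to a single bond, and C1-C7 drops to a single bond. The changed group sits on an atom whose bonds change: on the left-hand side on the alkene carbon C1, on the right-hand side on C1 as a ring carbon bonded to C5 and C7.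

At neither level is a structure relaxed again: reactants and products stand as optimised at B3LYP-D3(BJ)/def2-SVP; for both members the reaction energy is taken between the separate, relaxed molecules of the two sides, right-hand side less left-hand side; lower means further towards the negative; at 1.0 kcal/mol or less apart, two reaction energies are too close to call; gas phase and electronic energy are common to the four reaction energies. Taken at B3LYP-D3(BJ)/def2-SVP, the reaction energy is -43.7 kcal/mol in the dimethoxymethyl member's case and -42.5 kcal/mol in the dimethylcarbamoyl member's: the dimethoxymethyl member is lower in reaction energy by 1.2 kcal/mol. At ωB97M-V/def2-TZVP the reaction energy of the dimethoxymethyl member is -45.9 kcal/mol and that of the dimethylcarbamoyl member -45.1 kcal/mol, 0.8 kcal/mol from each other: no lower member is named. Subtracting the dimethoxymethyl member's reaction energy from the dimethylcarbamoyl member's gives the energy of a formal exchange: the dimethylcarbamoyl member's reaction forwards, the dimethoxymethyl member's backwards. The dimethoxymethyl member's reaction energy shifts by -2.2 kcal/mol between B3LYP-D3(BJ)/def2-SVP and ωB97M-V/def2-TZVP; the dimethylcarbamoyl member's shifts by -2.6 kcal/mol; the difference reads +1.2 kcal/mol at B3LYP-D3(BJ)/def2-SVP and +0.8 kcal/mol at ωB97M-V/def2-TZVP and so changes by 0.4 kcal/mol. The count for this class covers 288 pairs built from 303 reactions: one reaction energy shifts by 2.0 kcal/mol and a pair's difference by 0.5 kcal/mol (median sizes); in eight pairs out of ten the difference changes by 1.0 kcal/mol at most; for the 200 pairs that can be ranked at B3LYP-D3(BJ)/def2-SVP, the ranking at ωB97M-V/def2-TZVP is the same in 180, reversed in none and too close to call in 20; this pair was itself counted for the class. If a pair is a new one of this class, take the difference at ωB97M-V/def2-TZVP to be its value at B3LYP-D3(BJ)/def2-SVP: within 1.0 kcal/mol of that value eight times out of ten; the lower member stays the lower in 180 of 200 pairs that can be ranked; a difference changes by 0.5 kcal/mol in the median, a reaction energy on its own shifts by 2.0 kcal/mol: at least twice as much; what is measured is the change of level, not the error of either level. This pair: a change of 0.4 kcal/mol in the difference, within the 1.0 kcal/mol that covers eight pairs in ten; at B3LYP-D3(BJ)/def2-SVP the lower reaction energy belongs to the dimethoxymethyl member; at ωB97M-V/def2-TZVP the call is too close.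

How often such an estimate holds was counted on some computed cases of the class; for further cases it may hold less often.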